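Start with what the forecaster had in front of it, because you are about to stand in the same spot. What could it see? It could see the structures, the bonds that change, the level and the medium, and here is the drawn reaction: `C[C@H:5](C1CCC1)[OH:3].C[N:4]=[CH2:8]>>C[C:5](C1CCC1)=[O:3].C[NH:4][CH3:8]`. What could it not see? Any number from the calculation.

As drawn, from left to right, this step is an uncatalysed transfer of two hydrogens from an alcohol to an imine. Partner A is `C[C@@H:5]([OH:3])C1CCC1`, which bears H3, H5, O3 and C5, and partner B is `[CH2:8]=[N:4]C`, which bears N4 and C8.

Read the drawing with me. C5 carries a methyl group, a cyclobutyl ring, the oxygen O3 and the hydrogen H5. O3 carries H3. N4 carries a methyl group and is double-bonded to the unsubstituted carbon C8. H5 leaves C5 and ends on C8, while H3 leaves O3 and ends on N4. C5-O3 gains double-bond character and C8-N4 drops to a single bond.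

So what did the forecaster make of that? The forecaster reasoned that a hydrogen leaving C5 as a hydride must cross a fairly open geometry with no acid or metal to help, so it expected a real climb in energy. H5 should stand roughly midway between C5 and C8 at the transition state. The forecaster expected the proton transfer to trail, with O3-H3 only modestly stretched. The forecaster reasoned that saturating the carbon-nitrogen double bond should release somewhat more energy than making the carbonyl would cost. The step should therefore run modestly downhill, and the transition state should sit near the middle of the path.

Now you may open the calculation. Unless something else is named, an energy here is an electronic energy at ωB97M-V/def2-TZVP on geometries from B3LYP-D3(BJ)/def2-SVP in the gas phase and a barrier is counted from the complex of the two partners. How high is the climb? Starting from the separated molecules, the calculation has a 16.1 kcal/mol barrier at B3LYP-D3(BJ)/def2-SVP in the gas phase, in electronic energy, above the separated molecules. Counted from the complex, the climb comes out as a 34.4 kcal/mol barrier at ωB97M-V/def2-TZVP//B3LYP-D3(BJ)/def2-SVP in the gas phase, in electronic energy, above the complex of the two partners. The blind forecast of 32.0 kcal/mol for the barrier in electronic energy above the complex of the two partners at ωB97M-V/def2-TZVP//B3LYP-D3(BJ)/def2-SVP in the gas phase turned out 2.4 kcal/mol too low.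

The two ends of the path are set apart by a -8.3 kcal/mol reaction energy at ωB97M-V/def2-TZVP//B3LYP-D3(BJ)/def2-SVP in the gas phase, in electronic energy, between the minima at the two ends of the path. Where does the cost of reaching the saddle point sit? The electronic distortion energy of partner B at B3LYP-D3(BJ)/def2-SVP in the gas phase, 8.6 kcal/mol, is smaller than that of partner A, 53.7 kcal/mol. Against that stands an electronic interaction energy of -46.3 kcal/mol between the two distorted partners at the transition state at B3LYP-D3(BJ)/def2-SVP in the gas phase.

Next, look at the geometry, beginning on the carbon side. Partner A starts with H5-C5 at 1.11 Å at the reactant end of the path, and the optimised saddle point has H5-C5 at 1.27 Å at the transition state. The new bond to C8 ends as H5-C8 at 1.12 Å at the product end of the path, and back along the path the calculation places H5-C8 at 1.52 Å at the transition state. The forecast of 1.45 Å for H5-C8 turned out 0.07 Å too short, which counts as a hit.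

What about the oxygen side? The alcohol begins with O3-H3 at 0.98 Å at the reactant end of the path, and the computed saddle point has O3-H3 at 1.32 Å at the transition state. The forecast of 1.15 Å for O3-H3 turned out 0.17 Å too short.

Lengths alone leave you one question: how far has each bond come? Bond orders are Wiberg bond orders in the IAO basis and charges are IAO charges, at B3LYP-D3(BJ)/def2-SVP. For the two bonds between heavy atoms, you find a C5-O3 bond order of 1.25 at the transition state and a C8-N4 bond order of 1.46. On the path of H5, H5-C8 has covered 36% of the way to its product bond order, and H5-C5 has covered 37% of the way to its product bond order. On the path of H3, H3-N4 has covered 58% of the way to its product bond order, and O3-H3 has covered 59% of the way to its product bond order. The forecast that the proton transfer would trail does not hold: by bond order, H3 is further along than H5. On average the four forming and breaking bonds stand at 47% of their change in bond order. The blind forecast that the transition state would be central holds: this is a central transition state.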